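What happens to the atoms when the azide and the alkyne in `C=CC[N:2]=[N+:3]=[N-:4].Fc1c(F)c(F)c([C:6]#[CH:1])c(F)c1F>>C=CC[n:2]1[n:3][n:4][c:6](-c2c(F)c(F)c(F)c(F)c2F)[cH:1]1` combine?

Let us begin with the bonds. Two have to be made: N2-C1 and N4-C6. No bond is drawn as breaking. Read the labels slowly. In the azide chain, N2 is the nitrogen that carries the allyl group, N3 is the central nitrogen with the positive formal charge, and N4 is the terminal nitrogen with the negative formal charge. In the alkyne, C1 is the terminal carbon that still bears its hydrogen, and C6 is the carbon joined to the pentafluorophenyl ring. So the nitrogen with the allyl group ends up joined to the carbon with the hydrogen, and the terminal nitrogen ends up joined to the carbon with the ring. N2, N3, N4, C6 and C1 make up a five-membered ring in the product, with the allyl group on N2 and the pentafluorophenyl ring on C6. The formal charges of the azide are gone from the drawing of the product. The allyl double bond and the five carbon-fluorine bonds are drawn alike on both sides, so we can leave them aside.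

The step drawn here, read from left to right, is a 1,3-dipolar cycloaddition of an azide to an alkyne.

Before we walk along it, we need two conventions. Bond orders are Wiberg bond orders in the IAO basis and charges are IAO charges. The level is B3LYP-D3(BJ)/def2-SVP in the gas phase, the energies are given in electronic energy and a barrier is counted from the complex of the two partners, unless something else is named. The path has a single stage.

Our landmark on the way is the saddle point. Where does the transition state lie? The transition state lies at 30% of the stretch of the path in which the bonds change. Now look at the gap between N2 and C1 and the gap between N4 and C6 there. 30% into the stretch of the path in which the bonds change, the electronic energy at B3LYP-D3(BJ)/def2-SVP in the gas phase stands at 18.4 kcal/mol above the complex of the two partners; N2-C1 is 2.06 Å long (bond order 0.34), N4-C6 is 2.32 Å long (0.24). How far have the bond changes come at this point? Judged by how far the bond changes have come at the transition state, 22% on average (under 40% early, over 60% late), the transition state is early; the per cent of the stretch says where it lies on the way, which is another measure. And how high is the climb to it? The calculation arrives at a barrier that comes to 18.4 kcal/mol above the complex of the two partners, in electronic energy at B3LYP-D3(BJ)/def2-SVP in the gas phase. Beside it stands a barrier that comes to 22.5 kcal/mol above the complex of the two partners, in electronic energy at ωB97M-V/def2-TZVP//B3LYP-D3(BJ)/def2-SVP in the gas phase.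

Now stay with the same two pairs of atoms, N2 with C1 and N4 with C6. What lengths and bond orders have they reached near the close of the stretch? 99% into the stretch of the path in which the bonds change, the electronic energy at B3LYP-D3(BJ)/def2-SVP in the gas phase stands at 53.3 kcal/mol below the complex of the two partners; N2-C1 is 1.40 Å long (bond order 1.22), N4-C6 is 1.45 Å long (1.21). The path goes on beyond the point at 99% of that stretch: the energy there is still 15.8 kcal/mol above the minimum at the product end of the path. The step has a reaction energy that comes to -69.1 kcal/mol between the minima at the two ends of the path, in electronic energy at B3LYP-D3(BJ)/def2-SVP in the gas phase.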